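The reactant is an open chain: a primary amino group on a saturated carbon, a methylene group, then a cumulated ketenimine end that closes with an imine nitrogen bearing one hydrogen.

`N[CH2:1][CH2:8][CH:2]=[C:6]=[NH:5]>>N[CH:1]=[CH2:8].[NH2:5][C:6]#[CH:2]`

As drawn, the chain splits into an enamine and an amino-substituted alkyne. N5-H1 forms, C1-H1 breaks and C8-C2 breaks, and the reacting atoms make a ring of six atoms at the transition state.

For the enamine and the aminoalkyne, at the product end of the path the product molecules lie side by side in one complex.

In the order reactant end of the path, transition state, product end, the bonds that change have these Wiberg orders (IAO basis, at B3LYP-D3(BJ)/def2-SVP): N5-H1 0.00, 0.79, 0.85; C1-H1 0.94, 0.11, 0.01; C8-C2 1.00, 0.52, 0.00; C1-C8 1.01, 1.42, 1.78; C6-C2 1.80, 2.21, 2.72; N5-C6 2.08, 1.30, 1.23.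

N5-H1 joins the imine nitrogen to the hydrogen that sat on the amino-bearing carbon, and C8-C2 is the single bond from the methylene group to the ketenimine carbon; of the bonds that form or break, N5-H1, which forms, has come furthest at the transition state, 93% of its change in bond order, and C8-C2, which breaks, least, 48%.

A synchronicity of 1 would mean that the bonds that form or break (N5-H1, C1-H1 and C8-C2) have all gone through the same share of their change in bond order at the transition state; it is 0.81, and the bonds that only change their order are not counted in it.

Again reactant end, transition state, product end of the path: the named atoms' IAO charges, at B3LYP-D3(BJ)/def2-SVP, in e: H1 0.09, 0.20, 0.28; C1 -0.12, -0.05, 0.00; C8 -0.22, -0.31, -0.43; C2 -0.28, -0.28, -0.34; C6 0.18, -0.04, 0.07; N5 -0.38, -0.44, -0.47.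

C6 is the central carbon of the cumulated unit, held between C2 and N5, and in the aminoalkyne it is the alkyne carbon that bears the amino group; at the transition state C6 is more negative than at the reactant end of the path, by 0.22 e, and than at the product end, by 0.11 e.

H1 is the hydrogen that leaves C1 and ends on N5; on the way to the transition state H1 has become more positive by 0.11 e: the largest such shift among the named atoms.

Added up over the changing bonds that end at one atom, the Wiberg orders at the reactant end of the path, at the transition state and at the product end come to: C6 (C6-C2 and N5-C6): 3.88, 3.51, 3.95, lowest at the transition state; H1 (N5-H1 and C1-H1): 0.94, 0.90, 0.86, the same within 0.10 at all three.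

Where a labelled atom with two or more changing bonds is more negative at the transition state than at either end of the path, the sum of these bonds' orders is lowest at the transition state, by 0.10 or more against both ends, in 95 of every 100 such atoms in the steps computed for this set as this one was, neither lowest nor highest by that much in 5, and highest in 0; C6 belongs to the 95 with the lowest sum at the transition state.

For the cleavage of the chain into enamine and aminoalkyne the calculation gives a barrier in electronic energy above the minimum at the reactant end of the path at ωB97M-V/def2-TZVP//B3LYP-D3(BJ)/def2-SVP in the gas phase that comes to 66.6 kcal/mol.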